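`CC[N+:2](=[CH2:4])[O-:1].C/[CH:7]=[CH:9]/C1OCCO1`

I start with the ring. Five atoms make it: O1, N2, C4, C7 and C9. I write the step out as drawn: `CC[N+:2](=[CH2:4])[O-:1].C/[CH:7]=[CH:9]/C1OCCO1>>CC[N:2]1[CH2:4][C@@H:7](C)[C@H:9](C2OCCO2)[O:1]1`. The step drawn here, read from left to right, is a 1,3-dipolar cycloaddition of a nitrone to an alkene.

I read the left side now. N2 carries the ethyl group, O1 and C4. N2 has the formal plus charge and O1 the formal minus charge. C4 is a methylene end, double-bonded to N2. That is one partner. In the other partner C7 and C9 share the double bond. C7 carries a methyl group. C9 carries a five-membered ring with two oxygens in it, and that ring comes through unchanged on the right side.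

Now the right side. Two partners go in and one molecule comes out. C4-C7 forms. O1-C9 forms. C4-N2 drops to a single bond. C7-C9 drops to a single bond. The new ring runs from O1 to N2, on to C4, C7 and C9, and closes back on O1. N2 keeps its ethyl group. The formal charges are gone. C7 and C9 are drawn as stereocentres. The transition state I follow has the endo shape, with methyl as the reference group.

I want to say how far each bond has come, so I need a measure. By bond order is meant the Wiberg bond order in the IAO basis, by charge the IAO charge. Where does the transition state lie? The transition state lies at 48% of the stretch of the path in which the bonds change. How far have the bond changes come there? Judged by how far the bond changes have come, the transition state is early. The path has a single stage.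

Energies come next. Here the level is B3LYP-D3(BJ)/def2-SVP in the gas phase, energies are told in electronic energy and a barrier is measured from the complex of the two partners, save where something else is named. I take C4-C7 and O1-C9 now. 49% into the stretch of the path in which the bonds change, the electronic energy at B3LYP-D3(BJ)/def2-SVP in the gas phase stands at 14.4 kcal/mol above the complex of the two partners; C4-C7 is 2.09 Å long (bond order 0.45), O1-C9 is 2.11 Å long (0.36). How high is the barrier? I get a barrier that comes to 14.4 kcal/mol in electronic energy above the complex of the two partners at B3LYP-D3(BJ)/def2-SVP in the gas phase. Beside it stands a barrier that comes to 17.8 kcal/mol in electronic energy above the complex of the two partners at ωB97M-V/def2-TZVP//B3LYP-D3(BJ)/def2-SVP in the gas phase.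

Beyond the top, I return to C4-C7 and O1-C9. 97% into the stretch of the path in which the bonds change, the electronic energy at B3LYP-D3(BJ)/def2-SVP in the gas phase stands at 13.5 kcal/mol below the complex of the two partners; C4-C7 is 1.58 Å long (bond order 0.95), O1-C9 is 1.60 Å long (0.85). The path goes on beyond the point at 97% of that stretch: the energy there is still 9.4 kcal/mol above the minimum at the product end of the path. The step has a reaction energy that comes to -22.9 kcal/mol in electronic energy between the minima at the two ends of the path at B3LYP-D3(BJ)/def2-SVP in the gas phase.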